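`COC(=O)[CH:1]=[N+:6]=[N-:7].COC(C[C:9]#[CH:3])OC`

Five atoms make up the ring in which the bonds change: C1, N6 and N7 from the diazo compound, C3 and C9 from the alkyne. The reaction as drawn runs `COC(=O)[CH:1]=[N+:6]=[N-:7].COC(C[C:9]#[CH:3])OC>>COC(=O)[C@H:1]1[N:6]=[N:7][C:9](CC(OC)OC)=[CH:3]1`. As drawn, from left to right, this step is a 1,3-dipolar cycloaddition of a diazo compound to an alkyne.

Take the two partners one at a time. In `COC(=O)[CH:1]=[N+:6]=[N-:7]`, C1 carries one hydrogen and the ester group and is doubly bonded to N6, which bears a positive formal charge. N6 is doubly bonded in turn to N7, the terminal atom, which bears a negative formal charge. In `[CH:3]#[C:9]CC(OC)OC`, C3 is the terminal alkyne carbon with its hydrogen, and C9 carries a methylene group that leads on to a carbon with two methoxy groups.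

Two bonds form: C1-C3 and N7-C9. The drawn product is `COC(=O)[C@H:1]1[N:6]=[N:7][C:9](CC(OC)OC)=[CH:3]1`. There C1 still holds its ester group and its hydrogen, and C1-N6 drops to a single bond. C3 and C9 are joined by a double bond where the alkyne has a triple bond, and the side chain stays on C9. N6 and N7 carry no formal charges in this drawing.

Three things are open: where the transition state lies, what the climb to it costs, and how far the new bonds have come there.

For the path that now comes, unless the sentence names something else, read every energy as electronic energy at B3LYP-D3(BJ)/def2-SVP in the gas phase and every barrier as measured from the complex of the two partners. Alongside, the charges are IAO charges and the bond orders are of Wiberg's kind, in the IAO basis. The path runs in one stage.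

Where does the transition state lie? The transition state is reached at 33% of the stretch of the path in which the bonds change. The atoms to look at there are C1 and C3, N7 and C9. In the calculation, once 33% of the stretch of the path in which the bonds change lies behind, the electronic energy at B3LYP-D3(BJ)/def2-SVP in the gas phase has come to 23.7 kcal/mol above the complex of the two partners; C1-C3 measures 2.19 Å (bond order 0.33), N7-C9 measures 2.26 Å (0.29).

How high is that climb? The calculation gives a 23.7 kcal/mol barrier above the complex of the two partners, in electronic energy at B3LYP-D3(BJ)/def2-SVP in the gas phase. Beside it stands a 25.8 kcal/mol barrier above the complex of the two partners, in electronic energy at ωB97M-V/def2-TZVP//B3LYP-D3(BJ)/def2-SVP in the gas phase.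

Is this transition state early or late? Early or late is judged here by the bond orders: on average the two forming bonds have come 29% of their way at the transition state (early under 40%, late over 60%), which makes it early; the place on the way, in per cent of the stretch, is a second measure.

What do C1-C3 and N7-C9 show on the far side of the transition state? Once 75% of the stretch of the path in which the bonds change lies behind, the electronic energy at B3LYP-D3(BJ)/def2-SVP in the gas phase has come to 6.8 kcal/mol below the complex of the two partners; C1-C3 measures 1.69 Å (bond order 0.88), N7-C9 measures 1.85 Å (0.77).

At 75% of that stretch the path is not yet at its end: the energy there lies 30.5 kcal/mol above the minimum at the product end of the path. The step as drawn comes with a -37.3 kcal/mol reaction energy between the minima at the two ends of the path, in electronic energy at B3LYP-D3(BJ)/def2-SVP in the gas phase.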